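`C/[N:1]=[N+:8](\C)[N-:9]C.CC[C:7]#[CH:2]`

What barrier does this step have at each level of theory applied to its structures, and how large is the shift against the level at which those structures were optimised?

The ring of atoms in which the bonds change has five members at the saddle point, N1, N8, N9, C7 and C2, and they can be read off the reaction `C/[N:1]=[N+:8](\C)[N-:9]C.CC[C:7]#[CH:2]>>CC[C:7]1=[CH:2][N:1](C)[N:8](C)[N:9]1C`. As drawn, from left to right, this step is a 1,3-dipolar cycloaddition of an azimine to an alkyne. The azimine `C/[N:1]=[N+:8](\C)[N-:9]C` is a chain of three nitrogens, N1, N8 and N9, each bearing a methyl group, with a positive formal charge on N8 and a negative one on N9. The alkyne `[CH:2]#[C:7]CC` ends in C2, which carries hydrogen, while C7 carries the ethyl group. In the product `CC[C:7]1=[CH:2][N:1](C)[N:8](C)[N:9]1C`, N1-C2 forms at one end of the chain and N9-C7 at the other. N1-N8 drops to a single bond, and C2-C7, drawn triple in the alkyne, is drawn double in the product.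

The saddle point and the minima on both sides were optimised at B3LYP-D3(BJ)/def2-SVP, and every other level here is a single point on those geometries. How high is the saddle point, what reaction energy belongs to the step, and what shift does each other level bring? Energies are given in electronic energy at B3LYP-D3(BJ)/def2-SVP in the gas phase, unless something else is named, and a barrier is counted from the separated molecules. For this step the calculation gives a barrier of 22.9 kcal/mol in electronic energy above the separated molecules at B3LYP-D3(BJ)/def2-SVP in the gas phase. Beside it stands a reaction energy in electronic energy between the separate, relaxed molecules of the two sides at B3LYP-D3(BJ)/def2-SVP in the gas phase that comes to -53.5 kcal/mol.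

Now the other levels, one basis set after another. Next comes ωB97X-D/def2-SVP, whose basis set is that of the geometry's level. Its single point yields a barrier of 26.3 kcal/mol in electronic energy above the separated molecules at ωB97X-D/def2-SVP//B3LYP-D3(BJ)/def2-SVP in the gas phase. Going from B3LYP-D3(BJ)/def2-SVP to ωB97X-D/def2-SVP//B3LYP-D3(BJ)/def2-SVP, in electronic energy in the gas phase, raises the barrier, counted from the separated molecules, by 3.3 kcal/mol. The step as a whole comes with a reaction energy in electronic energy between the separate, relaxed molecules of the two sides at ωB97X-D/def2-SVP//B3LYP-D3(BJ)/def2-SVP in the gas phase that comes to -60.0 kcal/mol.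

A different basis set enters with M06-2X/6-31G(d). This single point yields a barrier of 24.5 kcal/mol in electronic energy above the separated molecules at M06-2X/6-31G(d)//B3LYP-D3(BJ)/def2-SVP in the gas phase. Going from B3LYP-D3(BJ)/def2-SVP to M06-2X/6-31G(d)//B3LYP-D3(BJ)/def2-SVP, in electronic energy in the gas phase, raises the barrier, counted from the separated molecules, by 1.6 kcal/mol. For the step as a whole there is a reaction energy in electronic energy between the separate, relaxed molecules of the two sides at M06-2X/6-31G(d)//B3LYP-D3(BJ)/def2-SVP in the gas phase that comes to -57.5 kcal/mol.

The remaining level is ωB97M-V/def2-TZVP. Here the calculation has a barrier of 27.6 kcal/mol in electronic energy above the separated molecules at ωB97M-V/def2-TZVP//B3LYP-D3(BJ)/def2-SVP in the gas phase. The step as a whole carries a reaction energy in electronic energy between the separate, relaxed molecules of the two sides at ωB97M-V/def2-TZVP//B3LYP-D3(BJ)/def2-SVP in the gas phase that comes to -53.2 kcal/mol. Going from B3LYP-D3(BJ)/def2-SVP to ωB97M-V/def2-TZVP//B3LYP-D3(BJ)/def2-SVP, in electronic energy in the gas phase, raises the barrier, counted from the separated molecules, by 4.7 kcal/mol.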